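How high is the barrier to turning the amide in each of these two compounds? Start with the drawings, and read them from the outer groups inward.

The first is molecule A: `n1c(NC2CCOCC2)c(nc(C(N)=O)c1Nc1cc2C[CH2:1][N:6]([CH2:5]Cc2cc1)[C:4](=[O:2])[C:3]1(N)CC1)CC`

The second is molecule B: `[O:11]=[C:10]([N:13]1[CH2:8][C@@H](C[CH2:12]1)C(O)=O)[C:9]1[N:7]2[C@H](S(=O)(=O)CC=1COC(C)=O)[C@H](C2=O)OC`

Each shows a rotation around the carbon-nitrogen bond in a tertiary amide. The moving part in molecule A is C4-N6. C4 carries O2 and C3, a cyclopropane carbon that also bears an amino group. N6 sits in an azepane ring fused to a benzene ring, with C1 and C5 as its ring neighbours. Far from this amide, the benzene ring is linked through an amino nitrogen to a pyrazine ring, which carries an ethyl group, a primary carboxamide and an amino group bearing an oxane ring.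

The moving part in molecule B is C10-N13. C10 carries O11 and C9, an alkene carbon bonded to N7. That nitrogen belongs to a lactam fused to a ring holding a sulfone, and the same core carries a methoxy group and an acetoxymethyl group. N13 sits in a pyrrolidine ring with a carboxylic acid on it, flanked by C8 and C12.

Both sites have the same core: a carbonyl carbon on a ring nitrogen whose other neighbours are ring methylene carbons. They differ in two places: the nitrogen sits in an azepane in one and a pyrrolidine in the other, and the carbonyl partner is a saturated cyclopropane carbon in one and an alkene carbon in the other.

The origin of structures and energies is OrbMol v2, a neural network potential. Take the azepane amide first. C5 and C1 of molecule A trade places: C5 is on the side of O2 in the starting form, C1 in the final form. C4-N6 of molecule A goes from 1.36 Å in the starting form to 1.44 Å at the top of the barrier and to 1.37 Å in the final form. The group joined through C4-C3 of molecule A turns as well.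

Gas-phase electronic energy is meant, measured from the starting minimum. The calculation shows a barrier of 13.0 kcal/mol for molecule A. Each barrier comes from one starting conformer only. The end of molecule A lies 1.0 kcal/mol above the start. The potential was built to copy ωB97M-V/def2-TZVPD.

Now the pyrrolidine amide. C8 and C12 of molecule B trade places: C8 is on the side of O11 in the starting form, C12 in the final form. At the top of the barrier the torsion O11-C10-N13-C12 of molecule B comes to 61°; it is about -165° in the starting form and about 0° in the final form. The torsion O11-C10-N13-C8 of molecule B is about -10° in the starting form, -53° at the top of the barrier and about -160° in the final form. At the top of the barrier C8 and C12 of molecule B straddle the carbonyl plane and lean toward O11. In the starting form C10-N13 of molecule B is 1.35 Å, at the top of the barrier 1.43 Å, in the final form 1.35 Å. The total of the bond angles around N13 of molecule B goes from 355° in the starting form to about 325° at the top of the barrier and to 358° in the final form. In the starting form C10-C9 of molecule B is 1.50 Å, at the top of the barrier 1.50 Å, in the final form 1.51 Å. A turn about C9-C10 of molecule B comes with the motion. The twist about C9-C10 (zero when flat) of molecule B moves from about 50° through about 15° at the top of the barrier to about 50°.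

The same calculation finds a climb of 18.5 kcal/mol to the saddle point for molecule B and a return barrier of molecule B of 15.6 kcal/mol. The second minimum of molecule B sits 2.9 kcal/mol above the first. Each molecule has one located transition state here, and more may exist.

Now set the two results side by side. From molecule A to molecule B the barrier goes up by 5.5 kcal/mol. Keep the two drawings in view: azepane against pyrrolidine, cyclopropane carbon against alkene carbon. These are different molecules, so a gap in barrier need not come from the axis alone.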